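In `[H]/N=C\[N:5](N)[O:4][CH:8](C)C` the nitrogen N5 carries three groups: an amino group, the carbon of a formimidoyl unit, and the oxygen O4. O4 in turn holds the isopropyl carbon C8, which bears two methyl groups and one hydrogen. The product `[H]/N=C\[N+:5](N)([O-:4])[CH:8](C)C` keeps the same atoms, but C8 now sits on N5, which is drawn with four substituents and a positive formal charge, while O4 remains attached to N5 alone and is drawn with a negative formal charge. Reading the two structures side by side, C8-O4 breaks and C8-N5 forms, and the N5-O4 link is drawn single on both sides. The isopropyl group therefore moves from the oxygen to the neighbouring nitrogen, and a neutral molecule turns into one with separated formal charges on adjacent atoms.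

How high is the barrier of such a shift between neighbouring atoms, and how far does the number depend on the level at which it is evaluated? The saddle point and the minima on both sides were optimised once, and every other level is a single point on those structures. As for the convention, the level is B3LYP-D3(BJ)/def2-SVP in the gas phase and the energies are given in electronic energy, unless something else is named; a barrier is counted from the minimum at the reactant end of the path.

The dispersion term comes before the other levels: at B3LYP-D3(BJ)/def2-SVP, in electronic energy, the D3(BJ) dispersion term lowers the barrier, counted from the minimum at the reactant end of the path, by 1.1 kcal/mol. Next is the change of level to another density functional with a triple-zeta basis: set against B3LYP-D3(BJ)/def2-SVP, M06-2X/def2-TZVP//B3LYP-D3(BJ)/def2-SVP raises the barrier, counted from the minimum at the reactant end of the path, by 2.0 kcal/mol, both in electronic energy in the gas phase. For the remaining level, set against B3LYP-D3(BJ)/def2-SVP, ωB97M-V/def2-TZVP//B3LYP-D3(BJ)/def2-SVP moves the barrier, counted from the minimum at the reactant end of the path, by 0.8 kcal/mol, which counts as about the same, both in electronic energy in the gas phase.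

With the shifts in hand, the barriers themselves can be set out: the barrier in electronic energy above the minimum at the reactant end of the path in the gas phase, always with the saddle point and the minima on both sides as optimised at B3LYP-D3(BJ)/def2-SVP, comes to 71.1 kcal/mol at B3LYP-D3(BJ)/def2-SVP, 72.2 kcal/mol at B3LYP/def2-SVP, 73.1 kcal/mol at M06-2X/def2-TZVP and 70.3 kcal/mol at ωB97M-V/def2-TZVP.

What does the rearrangement cost between its two minima? At the geometry's own level the computed result is a reaction energy of 18.7 kcal/mol in electronic energy between the minima at the two ends of the path at B3LYP-D3(BJ)/def2-SVP in the gas phase. Leaving the dispersion term out, the calculation gives a reaction energy of 21.1 kcal/mol in electronic energy between the minima at the two ends of the path at B3LYP/def2-SVP//B3LYP-D3(BJ)/def2-SVP in the gas phase. The single points on the same structures yield a reaction energy of 15.8 kcal/mol in electronic energy between the minima at the two ends of the path at M06-2X/def2-TZVP//B3LYP-D3(BJ)/def2-SVP in the gas phase. The remaining single points come to a reaction energy of 15.3 kcal/mol in electronic energy between the minima at the two ends of the path at ωB97M-V/def2-TZVP//B3LYP-D3(BJ)/def2-SVP in the gas phase.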